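`C[Si](C)(C)[C@:4]12[CH:11]=[CH:3][C@H:7]([O:5][C:9]1=O)[CH:2]=[C:10]2Br`

A trimethylsilyl group sits on C4, one of the two bridgehead carbons of the reactant, `C[Si](C)(C)[C@:4]12[CH:11]=[CH:3][C@H:7]([O:5][C:9]1=O)[CH:2]=[C:10]2Br`, and this carbon is also bonded to the carbonyl carbon C9 and to C10, which carries the bromine atom. The other bridgehead, C7, bears a hydrogen atom and the ester oxygen O5. The step as drawn is `C[Si](C)(C)[C@:4]12[CH:11]=[CH:3][C@H:7]([O:5][C:9]1=O)[CH:2]=[C:10]2Br>>C[Si](C)(C)[c:4]1[cH:11][cH:3][cH:7][cH:2][c:10]1Br.O=[C:9]=[O:5]`. As drawn, from left to right, this step is a retro-Diels-Alder loss of carbon dioxide from the bicyclic adduct of a 2-pyrone and an alkyne.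

Read from the labels, three bridges of two atoms each run between C4 and C7. One is the ester bridge, C9 and O5, with the carbonyl oxygen on C9. Another is C11 and C3, a double bond with a hydrogen atom on each carbon. The remaining one is C10 and C2, also a double bond, with the bromine atom on C10 and a hydrogen atom on C2. The two carbon bridges and the two bridgeheads make up a six-membered carbocycle: C4, C11, C3, C7, C2 and C10. The ester bridge is the part that departs. Two bonds break, C4-C9 and C7-O5, and no two atoms that are unbonded in the reactant become bonded in the products. C9 and O5 leave with the carbonyl oxygen as carbon dioxide, `O=[C:9]=[O:5]`, in which O5-C9 rises to a double bond. The six-membered carbocycle remains as the benzene ring of `C[Si](C)(C)[c:4]1[cH:11][cH:3][cH:7][cH:2][c:10]1Br`. In that ring C4 still carries the trimethylsilyl group and the adjacent C10 still carries the bromine atom, while C11, C3, C7 and C2 each carry one hydrogen atom. Around the ring, C4-C11, C4-C10, C3-C7 and C7-C2, single in the reactant, gain double-bond character, and C11-C3 and C10-C2 change from drawn double bonds to bonds of the benzene ring. The two breaking bonds differ as drawn: C4-C9 joins two carbon atoms, one of them the quaternary C4 with its trimethylsilyl group, and C7-O5 joins a carbon atom bearing a hydrogen atom to the ester oxygen. The bromine atom sits on C10, next to C4 and outside both breaking bonds.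

How far a bond has come means the share that it has made of its change in Wiberg bond order between the path's two ends; energies are electronic, at B3LYP-D3(BJ)/def2-SVP, in the gas phase, counted from the minimum at the reactant end of the path. The step has a barrier of 14.1 kcal/mol and a reaction energy of -54.9 kcal/mol. At the saddle point C4-C9 measures 1.77 Å (bond order 0.65) and C7-O5 measures 1.91 Å (bond order 0.45). There the two breaking bonds have come 39% of their way on the mean; in its class, 372 steps computed alike, the median is 39% and eight of ten lie between 36% and 41%: this step lies inside that span. These steps split at their median reaction energy, -53.4 kcal/mol: the more downhill half has its saddle points at a median of 39%, the other half at 39%: within a point of each other: in this class the two halves do not part; this step is of the more downhill half. Three classes, computed alike and ordered by their median reaction energies, each with that median and, behind it, the median of how far the bonds have come at its saddle points: this step's class, 372 steps: -53.4 kcal/mol, 39%; a 1,3-dipolar cycloaddition of a nitrile oxide to a carbonyl group, 72 steps: -27.9 kcal/mol, 30%; a loss of carbon dioxide from a 1,3,4-oxadiazol-2(3H)-one to a nitrile imine, 98 steps: +38.4 kcal/mol, 69%. Over the steps of this step's class the bond in C4-C9's place is the further along at the saddle point in 0 of every 100, the one in C7-O5's place in 83; in 17 the two are level or no call can be made; in this step C7-O5 is the further along. A next step of this step's class has 3 points to allow for around the class's median: eight of ten or more of its steps keep within that.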